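Question: of the two paths by which a ring sulfone carrying a trifluoromethoxy group loses sulfur dioxide, one to the Z-alkene and one to the E-alkene, which has the lower barrier, and by how much?

The reactant is a five-membered ring that holds one sulfur and four carbons. With labels, the Z-alkene reactant is `O=[S:8]1(=O)[CH2:1][CH:5]=[CH:2][C@@H:3]1OC(F)(F)F` and the E-alkene reactant is `O=[S:8]1(=O)[CH2:1][CH:5]=[CH:2][C@H:3]1OC(F)(F)F`. S8 carries two oxygens and is bonded to C1 and C3. C1 is a methylene carbon with no further group on it. C3 bears one hydrogen and the trifluoromethoxy group, joined through its oxygen. C2 stands next to C3 and is joined to C5 by the ring double bond, and C5 is bonded to C1. The two reactants differ only at C3, where the drawn configuration is opposite, and they are mirror images. The hand drawn is arbitrary, as either enantiomer can take either path.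

The Z-alkene path is `O=[S:8]1(=O)[CH2:1][CH:5]=[CH:2][C@@H:3]1OC(F)(F)F>>O=[S:8]=O.FC(F)(F)O/[CH:3]=[CH:2]\[CH:5]=[CH2:1]`, and the E-alkene path is `O=[S:8]1(=O)[CH2:1][CH:5]=[CH:2][C@H:3]1OC(F)(F)F>>O=[S:8]=O.FC(F)(F)O/[CH:3]=[CH:2]/[CH:5]=[CH2:1]`. Both paths change the same bonds. C1-S8 and C3-S8 break, and sulfur dioxide leaves. C1-C5 rises to a double bond, C2-C3 rises to a double bond, and C5-C2 drops to a single bond. The fork lies in the new C2-C3 double bond, which is Z on one path and E on the other.

The forecaster reasoned that the two paths would differ only in which way C3 turns. An outward swing of the trifluoromethoxy group would lead to the E-alkene, and an inward swing would lead to the Z-alkene. The forecaster argued that inward rotation would carry the oxygen and its trifluoromethyl group into the concave side of the forming diene. That would bring the group close to the inner hydrogen on C1 and to the departing sulfur dioxide. The forecaster reasoned that the oxygen lone pairs would also be forced into the region where the new pi system forms. Outward rotation should avoid both penalties. The forecaster expected that the E-alkene path would have the lower barrier. The forecaster also guessed a size for the gap between the two barriers.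

What follows is electronic energy at ωB97M-V/def2-TZVP on geometries from B3LYP-D3(BJ)/def2-SVP in the gas phase wherever nothing else is named, with each barrier counted from the reactant at its lowest located minimum. The blind forecast that the E-alkene path would have the lower barrier holds: the barrier in electronic energy above the reactant at its lowest located minimum at ωB97M-V/def2-TZVP//B3LYP-D3(BJ)/def2-SVP in the gas phase on the Z-alkene path, 32.4 kcal/mol, is higher than that on the E-alkene path, 30.3 kcal/mol. On the size of the separation, the blind forecast of 4.0 kcal/mol for the gap by which the E-alkene path would lie below the other, both barriers taken in electronic energy above the reactant at its lowest located minimum at ωB97M-V/def2-TZVP//B3LYP-D3(BJ)/def2-SVP in the gas phase, came out 1.9 kcal/mol too large, which counts as a hit. Stated directly, the barrier in electronic energy above the reactant at its lowest located minimum at ωB97M-V/def2-TZVP//B3LYP-D3(BJ)/def2-SVP in the gas phase of the E-alkene path lies 2.1 kcal/mol below that of the Z-alkene path. With both barriers in place, the E-alkene path is favoured over the Z-alkene path, of the paths computed.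

The next question is how the two saddle points compare. Bond orders are Wiberg bond orders in the IAO basis and charges are IAO charges, at B3LYP-D3(BJ)/def2-SVP. Each breaking bond is read from the optimised structure. C1-S8 at the Z-alkene transition state, 2.18 Å, is shorter than C3-S8, 2.41 Å, and C1-S8 at the E-alkene transition state, 2.15 Å, is shorter than C3-S8, 2.44 Å. Along the reaction path, the transition state is central in both paths. Set beside each other, the two paths are about the same in the C3-S8 distance, the charge on C1, the charge on C3 and the charge on S8, all at the transition state.

The products come next. The reaction energy in electronic energy between the separate, relaxed molecules of the two sides at ωB97M-V/def2-TZVP//B3LYP-D3(BJ)/def2-SVP in the gas phase on the Z-alkene path, 10.5 kcal/mol, and that on the E-alkene path, 10.8 kcal/mol, are about the same. A second pair of barriers comes last: the barrier in electronic energy above the reactant at its lowest located minimum at B3LYP-D3(BJ)/def2-SVP in the gas phase on the E-alkene path, 16.1 kcal/mol, is lower than that on the Z-alkene path, 18.3 kcal/mol.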